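`N#C[C@@H:3]1[C:1](=O)[CH:7]=[C:8]1Br`

The bonds to be made and broken in this step lie among the four carbons C1, C3, C7 and C8: `N#C[C@@H:3]1[C:1](=O)[CH:7]=[C:8]1Br>>N#C/[CH:3]=[C:8](/Br)[CH:7]=[C:1]=O`. The step drawn here, read from left to right, is an electrocyclic ring opening of a cyclobutenone to a vinylketene.

The reactant holds a four-membered ring of carbon atoms, running from C1 to C3, on to C8, on to C7 and back to C1. C1 is the ring's carbonyl carbon, double-bonded to oxygen and single-bonded to both C3 and C7. C3 is the saturated ring atom: it bears the cyano group and one hydrogen, and it is a stereocentre with its configuration drawn. C7 bears one hydrogen and is double-bonded to C8. C8 bears the bromine and is single-bonded to C3, so the bromine and the cyano group stand on neighbouring ring atoms.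

One connection between atoms is lost: C1-C3 breaks, and the ring opens between the carbonyl carbon and the carbon that carries the cyano group. No bond forms between atoms that were apart in the reactant. The other three changes are changes of order. C1-C7 rises to a double bond. C8-C3 rises to a double bond. C7-C8 drops to a single bond.

The product is an open chain. New in it is the ketene unit, in which C1 bears the oxygen and C7 through two double bonds. Also new is the alkene C8-C3, where C3 has ceased to be a stereocentre and now bears the cyano group and its hydrogen, drawn with the cyano group and the bromine on opposite sides of the double bond.

Geometries from B3LYP-D3(BJ)/def2-SVP; on them electronic energies in the gas phase, barriers from the reactant at its lowest located minimum. -0.6 kcal/mol: by so much this step's barrier moves from B3LYP/def2-SVP, 19.8 kcal/mol, to B3LYP-D3(BJ)/def2-SVP, 19.2 kcal/mol. Its class, 578 steps computed alike, has a median of -0.5 kcal/mol for that change, with eight of ten from -1.3 kcal/mol to +0.1 kcal/mol: this step lies inside that span. Between B3LYP/def2-SVP and B3LYP-D3(BJ)/def2-SVP the class's median move is small, -0.5 kcal/mol: on a next step of this class computed alike it is the allowance that counts: 0.8 kcal/mol around the barrier at B3LYP/def2-SVP with the median added, as in eight of ten or more of these steps. On this step itself 19.8 kcal/mol with the median added gives 19.3 kcal/mol, 0.1 kcal/mol from the 19.2 kcal/mol at B3LYP-D3(BJ)/def2-SVP: within that allowance.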